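How far does the barrier of this step depend on the level of theory, and what should I allow for on the next step of its kind?

Start with the groups on the reacting atoms in the drawing, `CO[C:5]([O:8][CH2:2][C:1](c1cccc(C#N)c1)=[CH2:3])=[S:9]>>CO[C:5](=[O:8])[S:9][CH2:3][C:1](c1cccc(C#N)c1)=[CH2:2]`. As drawn, from left to right, this step is a concerted [3,3] rearrangement of an O-allylic thiono compound to the S-allylic thiolo compound.

In the reactant, C5 is the carbon of a thiocarbonyl group: it carries a methoxy group, a double bond to S9 and a single bond to O8. O8 is bonded to the methylene carbon C2. C2 is joined to C1, and C1 bears a benzene ring with a cyano group at the meta position. C1 also holds the terminal methylene carbon C3 by a double bond. S9 and C3 are the two ends of this chain, unbonded as drawn, with C5, O8, C2 and C1 between them.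

One bond forms and one breaks: S9-C3 forms, and O8-C2 breaks. In the same step, C5-O8 rises to a double bond and S9-C5 drops to a single bond, while C2-C1 rises to a double bond and C1-C3 drops to a single bond. In the product, C5 is a carbonyl carbon bearing S9 and the methoxy group, S9 bears the methylene carbon C3, and C2 is the terminal methylene carbon. At the saddle point, C1, C2, O8, C5, S9 and C3 form a ring of six atoms, in the chair form.

Geometries from B3LYP-D3(BJ)/def2-SVP; on them electronic energies in the gas phase, barriers from the reactant at its lowest located minimum. This step's barrier is 25.3 kcal/mol at B3LYP-D3(BJ)/def2-SVP and 23.8 kcal/mol at B3LYP-D3(BJ)/def2-TZVP: it moves by -1.5 kcal/mol. Of its class 201 steps are computed alike: for them that move has a median of -1.4 kcal/mol, and eight of ten lie between -2.1 kcal/mol and -0.8 kcal/mol: this step lies inside that span. For a next step of this class computed alike: add the class's median to the barrier at B3LYP-D3(BJ)/def2-SVP and allow for 0.7 kcal/mol: in eight of ten or more of these steps the sum lay that near the barrier at B3LYP-D3(BJ)/def2-TZVP. Two distances for this step: 1.5 kcal/mol between its barriers at B3LYP-D3(BJ)/def2-SVP and at B3LYP-D3(BJ)/def2-TZVP as they stand, 0.1 kcal/mol once the median is added (23.9 kcal/mol): the latter is within the allowance. This step is itself among the 201 steps counted.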